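`O=[C:8]=[C:9](Cl)Cl.CC(C)(C(=O)C(F)(F)F)[C:4]#[CH:7]>>CC(C)(C(=O)C(F)(F)F)[C:4]1=[CH:7][C:9](Cl)(Cl)[C:8]1=O`

`O=[C:8]=[C:9](Cl)Cl.CC(C)(c1ccoc1)[C:4]#[CH:7]>>CC(C)(c1ccoc1)[C:4]1=[CH:7][C:9](Cl)(Cl)[C:8]1=O`

Taken from left to right as drawn, each of the two reactions is a [2+2] cycloaddition of a ketene with an alkyne to a cyclobutenone.

One group separates the two structures: where the trifluoroacetyl member carries a trifluoroacetyl group, the 3-furyl member carries a 3-furyl group. On the left-hand side of each reaction stand two molecules. One is the same ketene in both members, with C8 bonded to the oxygen and C9 bearing two chlorine atoms. The other is a terminal alkyne, whose C7 bears a hydrogen and whose C4 is bonded to a quaternary carbon; that carbon holds two methyl groups and the changed group. On the right-hand side stands one molecule, a cyclobutenone, whose four-membered ring is made up of C4, C7, C9 and C8. The right-hand side has two bonds that the left-hand side lacks, C9-C7 and C8-C4, and these are the same two in each member. Gone are the double bond of the ketene, as C9-C8 drops to a single bond, and the triple bond of the alkyne: C4-C7 is a double bond on the right, inside the ring. On the left-hand side the changed group is bonded to the quaternary carbon, and one carbon thus lies between the group and C4. On the right-hand side that same carbon links the group to C4, now a ring atom, and the group lies outside the ring.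

Only the level changes; the reaction energies stay electronic and in the gas phase; two reaction energies within 1.0 kcal/mol of each other are too close to call; otherwise the more negative one is named as the lower; the four numbers rest on the structures optimised at B3LYP-D3(BJ)/def2-SVP; both reaction energies are defined alike: the difference between the separate, relaxed molecules of the two sides, with the left-hand side subtracted.

For the reaction energy at B3LYP-D3(BJ)/def2-SVP the calculation returns -58.3 kcal/mol for the trifluoroacetyl member and -60.5 kcal/mol for the 3-furyl member: the 3-furyl member is lower in reaction energy by 2.2 kcal/mol.

The trifluoroacetyl member has a reaction energy of -50.6 kcal/mol at B3LYP-D3(BJ)/def2-TZVP, the 3-furyl member one of -53.0 kcal/mol; the 3-furyl member's reaction energy is the lower of the two, by 2.4 kcal/mol.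

Run the 3-furyl member's reaction forwards and the trifluoroacetyl member's backwards, on paper: the energy of that exchange is the 3-furyl member's reaction energy less the trifluoroacetyl member's.

The step from B3LYP-D3(BJ)/def2-SVP to B3LYP-D3(BJ)/def2-TZVP changes the reaction energy of the trifluoroacetyl member by +7.7 kcal/mol and that of the 3-furyl member by +7.5 kcal/mol; with its sign, the difference is -2.2 kcal/mol before and -2.4 kcal/mol after the change, 0.2 kcal/mol apart.

For 83 counted pairs from 74 reactions of the class, 1.0 kcal/mol is the median size of a difference's change, 7.0 kcal/mol that of a reaction energy's shift; in eight pairs out of ten the change is 1.9 kcal/mol or less; 77 pairs can be ranked at B3LYP-D3(BJ)/def2-SVP, and at B3LYP-D3(BJ)/def2-TZVP the ranking is unchanged in 73, reversed in none and lost, as too close, in 4; this pair is one of the pairs counted for the class.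

Given a further pair from this class, no correction is applied: the difference at B3LYP-D3(BJ)/def2-SVP is taken over at B3LYP-D3(BJ)/def2-TZVP, and eight times out of ten that misses by 1.9 kcal/mol or less; the ranking is kept in 73 of 77 ranked pairs; a difference changes by 1.0 kcal/mol in the median, a reaction energy on its own shifts by 7.0 kcal/mol: at least twice as much; whether either level is right in itself, these counts do not say.

In this pair the difference changes by 0.2 kcal/mol, within the rule's 1.9 kcal/mol; the ranking is the same both times: the 3-furyl member lies lower at B3LYP-D3(BJ)/def2-SVP and at B3LYP-D3(BJ)/def2-TZVP.

How often such an estimate holds was counted on some computed cases of the class; for further cases it may hold less often.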